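How close can someone get to the barrier and the transition state of this step from the structures alone?

Let us begin with what the forecaster had. It could see the structures, the bonds that change, the level, the medium and what was asked. What it could not see was any number of the calculation. The step as drawn is `COc1cccc([C:4]([CH2:7][O:9][CH:6]=[CH2:3])=[CH2:8])c1>>COc1cccc([C:4](=[CH2:7])[CH2:8][CH2:3][CH:6]=[O:9])c1`.

The step drawn here, read from left to right, is a Claisen-type [3,3]-sigmatropic rearrangement of an allyl vinyl or allyl aryl ether, sulfide or amine.

Now read the left-hand structure slowly. O9 is bonded to C6 and to C7. C6 carries a double bond to C3, and C4 carries a double bond to C8. C4 also bears the aryl ring with its methoxy group, and it stands between C7 and C8. The atoms C3, C6, O9, C7, C4 and C8 therefore make a chain of six, and its two ends are the atoms that meet. Compare the right-hand structure: C3-C8 forms and O9-C7 breaks in the same step. C6-O9 rises to a double bond, and so does C7-C4, while C3-C6 and C4-C8 each drop to a single bond.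

From these structures the forecaster reasoned that the aryl group on C4 would give mild stabilisation to a radical-like character developing at that carbon. It reasoned that this would lower the barrier slightly relative to the parent allyl vinyl ether. It argued that the entropy lost in the cyclic transition state would add to the barrier. For the lengths, the forecaster expected O9-C7 to be stretched well beyond a normal single bond at the transition state. It expected C3-C8 to remain fairly long there. The forecaster judged that the transition state would be central in bond-order terms.

Now we can turn to the calculation, and the overall course of the step comes first: the path runs in one stage. The saddle point is a chair, which means that the six atoms of the ring lie roughly as in the chair form of cyclohexane.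

Start with the bond that breaks. The path opens with O9-C7 measuring 1.43 Å at the reactant end of the path. The saddle point shows O9-C7 measuring 1.90 Å at the transition state. The forecast of 1.92 Å for O9-C7 turned out 0.02 Å too long, which counts as a hit.

Next take the bond that forms. The path ends with C3-C8 measuring 1.54 Å at the product end of the path. The saddle point shows C3-C8 measuring 2.32 Å at the transition state. The forecast of 2.20 Å for C3-C8 turned out 0.12 Å too short, which counts as a hit.

Lengths alone leave open how far each bond has come, so we need bond orders. The bond orders are of Wiberg's kind, in the IAO basis and the charges are IAO charges, at B3LYP-D3(BJ)/def2-SVP. The saddle point has an O9-C7 bond order of 0.46 at the transition state and a C3-C8 bond order of 0.32. The vinyl part of the ring carries a C6-O9 bond order of 1.37 and a C3-C6 bond order of 1.53. The allyl part carries a C7-C4 bond order of 1.34 and a C4-C8 bond order of 1.49.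

How far along is that? O9-C7 has made 51% of its change in bond order, and C3-C8 has made 32% of its change in bond order. At the transition state, C3-C8 is less advanced than O9-C7. On average the two forming and breaking bonds stand at 42% of their change in bond order at the transition state. The blind forecast that the transition state would be central holds: the saddle point is central.

Look also at the two atoms of the bond that breaks. The path opens with O9 with a charge of -0.33 e at the reactant end of the path and C7 with a charge of -0.04 e. The saddle point then has O9 with a charge of -0.42 e at the transition state and C7 with a charge of -0.12 e.

That leaves the energies. Unless something else is named, an energy here is a free energy (harmonic, 1 atm) at ωB97M-V/def2-TZVP on geometries from B3LYP-D3(BJ)/def2-SVP in the gas phase and a barrier is counted from the minimum at the reactant end of the path. Between the two ends, the calculation has a reaction energy that comes to -19.1 kcal/mol in free energy (harmonic, 1 atm) between the minima at the two ends of the path at ωB97M-V/def2-TZVP//B3LYP-D3(BJ)/def2-SVP in the gas phase. For the climb itself, it gives a 29.8 kcal/mol barrier in free energy (harmonic, 1 atm) above the minimum at the reactant end of the path at ωB97M-V/def2-TZVP//B3LYP-D3(BJ)/def2-SVP in the gas phase. The blind forecast of 28.0 kcal/mol for the barrier in free energy (harmonic, 1 atm) above the minimum at the reactant end of the path at ωB97M-V/def2-TZVP//B3LYP-D3(BJ)/def2-SVP in the gas phase turned out 1.8 kcal/mol too low, which counts as a hit.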